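Look at the reactant as drawn, `N#C[C@@H:3]([CH3:9])[CH2:1][CH:2]=[O:6]`, and ask what sits on the reacting atoms. C3 carries a cyano group, the methyl carbon C9 and the methylene carbon C1. C1 is joined to the aldehyde carbon C2, and C2 is double-bonded to O6. H9 is one of the hydrogens on C9. Count round from H9 through C9, C3, C1 and C2 to O6 and you have six atoms, the ring of the transition state.

What has to happen to reach `[CH2:9]=[CH:3]C#N` and `[CH2:1]=[CH:2][OH:6]`? O6-H9 forms. C9-H9 breaks. C3-C1 breaks, and so the molecule falls into two. C9-C3 rises to a double bond, C1-C2 rises to a double bond, and C2-O6 drops to a single bond.

What would you expect from the structures alone? A forecaster who saw only the drawings pictured a single cyclic shift of electrons around the six atoms. It reasoned that nothing ionic was involved, so the path should have one maximum and should run in one stage. The forecaster argued that a strong carbon-carbon bond and a plain methyl carbon-hydrogen bond would both have to be given up. It expected the cyano group to help somewhat by taking up the character developing on C3. The forecaster judged that the barrier should still be high and that the transition state should sit late. On the hydrogen, the forecaster reasoned that it would have to leave carbon before oxygen could bind it, so C9-H9 should change before O6-H9.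

Now walk the path. Two conventions come with you. For the energies, barriers are counted from the minimum at the reactant end of the path; unless something else is named they are given in electronic energy, in the gas phase, at B3LYP-D3(BJ)/def2-SVP. For the bonds, the bond orders are of Wiberg's kind, in the IAO basis and the charges are IAO charges.

Where is the top, and where does H9 stand between its two partners there? The calculation gives it like this: 59% into the stretch of the path in which the bonds change, the electronic energy at B3LYP-D3(BJ)/def2-SVP in the gas phase stands at 54.4 kcal/mol above the minimum at the reactant end of the path; O6-H9 is 1.20 Å long (bond order 0.47), C9-H9 is 1.39 Å long (0.40), C3-C1 is 2.26 Å long (0.35). Taken as the climb of the step, the calculation gives a 54.4 kcal/mol barrier in electronic energy above the minimum at the reactant end of the path at B3LYP-D3(BJ)/def2-SVP in the gas phase. On the same geometries the calculation also gives a 61.7 kcal/mol barrier in electronic energy above the minimum at the reactant end of the path at ωB97M-V/def2-TZVP//B3LYP-D3(BJ)/def2-SVP in the gas phase. On the height, the blind forecast of 57.0 kcal/mol for the barrier in electronic energy above the minimum at the reactant end of the path at B3LYP-D3(BJ)/def2-SVP in the gas phase came out 2.6 kcal/mol too high. On the place of the top, the blind forecast that the transition state would be late does not hold: judged by how far the bond changes have come, the transition state is central.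

And the two bonds to H9? According to the calculation, at the transition state, C9-H9 and O6-H9 are about equally far along. On the sequence, the blind forecast that C9-H9 would change before O6-H9 along the path stays open: the calculation does not settle it.

Next, look toward the product end and check the same three distances in the two fragments. By the calculation, 98% into the stretch of the path in which the bonds change, the electronic energy at B3LYP-D3(BJ)/def2-SVP in the gas phase stands at 40.6 kcal/mol above the minimum at the reactant end of the path; O6-H9 is 0.98 Å long (bond order 0.80), C9-H9 is 1.98 Å long (0.05), C3-C1 is 2.59 Å long (0.06).

That leaves the shape of the whole path, and here the blind forecast that the path would run in one stage holds: along the path the bonds change in one stage.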